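Look at the two rings on the board, `CO[C:2]1=[C:5](C)[CH2:7][S:4](=O)(=O)[CH2:1]1` and `CC(=O)OC[C:2]1=[C:5](C)[CH2:7][S:4](=O)(=O)[CH2:1]1`. Each is a five-membered ring: the sulfone sulfur S4 sits between the methylene carbons C1 and C7, and C2 and C5 share a double bond. C5 carries a methyl group in both. What happens in the step? The methoxy member reacts as `CO[C:2]1=[C:5](C)[CH2:7][S:4](=O)(=O)[CH2:1]1>>CO[C:2]([C:5](C)=[CH2:7])=[CH2:1].O=[S:4]=O`, and the acetoxymethyl member undergoes the same change. C1-S4 and C7-S4 break, sulfur dioxide leaves, C2-C1 and C7-C5 rise to double bonds, and C5-C2 drops to a single bond.

What differs between the two? The group on C2. The methoxy member has an oxygen bonded directly to C2; the acetoxymethyl member has a methylene carbon between C2 and the ester oxygen. The change sits on a reacting atom that carries two of the changing bonds, one atom away from C1-S4.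

What would you expect from the structures alone? The forecaster pictured sulfur dioxide departing with some negative charge and the diene fragment carrying a partial positive charge. It reasoned that a group pushing electron density into the growing diene should stabilise the transition state. The methoxy oxygen should keep donating its lone pair all along the path. The acetoxymethyl group should offer no such conjugation, and it should pull electron density weakly through its saturated carbon. The forecaster concluded that the methoxy member would have the lower barrier, and it judged the size of the gap as well.

What follows is electronic energy at ωB97M-V/def2-TZVP on geometries from B3LYP-D3(BJ)/def2-SVP in the gas phase wherever nothing else is named, with each barrier counted from the reactant at its lowest located minimum. The blind forecast that the methoxy member would have the lower barrier holds: the barrier in electronic energy above the reactant at its lowest located minimum at ωB97M-V/def2-TZVP//B3LYP-D3(BJ)/def2-SVP in the gas phase for the methoxy member, 31.4 kcal/mol, is lower than that for the acetoxymethyl member, 32.6 kcal/mol. On the size of the gap, the blind forecast of 2.5 kcal/mol for the gap by which the methoxy member would lie below the other, both barriers taken in electronic energy above the reactant at its lowest located minimum at ωB97M-V/def2-TZVP//B3LYP-D3(BJ)/def2-SVP in the gas phase, came out 1.3 kcal/mol too large, which counts as a hit. Going from the methoxy group to the acetoxymethyl group, the barrier in electronic energy above the reactant at its lowest located minimum at ωB97M-V/def2-TZVP//B3LYP-D3(BJ)/def2-SVP in the gas phase of the acetoxymethyl member lies 1.2 kcal/mol above that of the methoxy member.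

Now open each transition state. The bond orders are of Wiberg's kind, in the IAO basis and the charges are IAO charges, at B3LYP-D3(BJ)/def2-SVP. The group stands on C2, and C2 is bonded to C1. The next bonds to ask about are C1-S4 and its partner C7-S4. How far have they come? The mean share of their change in bond order that the two breaking bonds have made at the transition state of the methoxy member, 46%, is smaller than that at the transition state of the acetoxymethyl member, 54%. How evenly do they change? The synchronicity at the transition state of the methoxy member, 0.78, is smaller than that at the transition state of the acetoxymethyl member, 0.90. Where on the path does the saddle point stand? The transition state is central in both members. And where does each member end up? The reaction energy in electronic energy between the separate, relaxed molecules of the two sides at ωB97M-V/def2-TZVP//B3LYP-D3(BJ)/def2-SVP in the gas phase for the acetoxymethyl member, 19.4 kcal/mol, is higher than that for the methoxy member, 14.5 kcal/mol.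

Now the atoms themselves, beginning with the sulfur: the charge on S4 at the transition state of the methoxy member, 1.56 e, is more positive than that at the transition state of the acetoxymethyl member, 1.53 e. On the methylene carbon bonded to C5, the charge on C7 at the transition state of the methoxy member, -0.31 e, is more positive than that at the transition state of the acetoxymethyl member, -0.35 e. That leaves C1, the methylene carbon bonded to C2: the charge on C1 at the transition state of the acetoxymethyl member, -0.29 e, is more positive than that at the transition state of the methoxy member, -0.42 e. Does the charge on C1 go along with the barrier here?

In this pair the lower barrier in electronic energy above the reactant at its lowest located minimum at ωB97M-V/def2-TZVP//B3LYP-D3(BJ)/def2-SVP in the gas phase goes with the more negative charge on C1 at the transition state.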